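The bonds to be made and broken can be read from the labelled reaction `C/[N:3]=[C:4](/C)[C:8](C)=[C:5](N)N>>C[N:3]1[C:5](N)(N)[C:8](C)=[C:4]1C`. Its class: steps of two public data sets, computed anew, in which bonds between the same elements form, break and change their order in the same pattern. C5-N3 is the one bond that forms, and no bond breaks outright. The other three bonds change their order along the chain of reacting atoms N3, C4, C8 and C5: C5-C8 drops to a single bond, C4-C8 rises to a double bond and C4-N3 drops to a single bond. The reactant is an open-chain, neutral molecule in which an imine unit and a carbon-carbon double bond are joined through C4-C8. N3 is the imine nitrogen and bears a methyl group. C4 is the imine carbon; it also bears a methyl group and is joined to C8. C8 bears the third methyl group and is doubly bonded to C5. C5, at the other end of the chain, bears two amino groups. These three methyl groups and two amino groups are all the substituents of the chain, and none of its four atoms bears a hydrogen. The two ends of the chain, N3 and C5, share no bond in the reactant. At the saddle point the reacting atoms form a ring of four atoms. In the neutral product, the new C5-N3 bond closes a four-membered ring as drawn. C5 is now a saturated ring carbon bearing both amino groups, and N3 is an amine nitrogen bonded to C4, C5 and its methyl group. The ring holds one double bond, C4-C8, whose two atoms keep their methyl groups.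

The geometries come from B3LYP-D3(BJ)/def2-SVP; the barriers, electronic energies in the gas phase, count from the minimum at the reactant end of the path. This step's barrier is 43.0 kcal/mol at B3LYP/def2-SVP and 43.1 kcal/mol at B3LYP-D3(BJ)/def2-SVP: it moves by +0.1 kcal/mol. For that change the class's median is -0.1 kcal/mol over 261 steps computed alike; eight of ten lie between -0.7 kcal/mol and +0.4 kcal/mol; this step lies inside that span. The class's median move, -0.1 kcal/mol, is small: what counts on a next step of this class computed alike is the allowance: the barrier at B3LYP/def2-SVP with the median added came within 0.6 kcal/mol of the barrier at B3LYP-D3(BJ)/def2-SVP in eight of ten or more of these steps. For this step too the sum came within the allowance: 42.9 kcal/mol, 0.2 kcal/mol from its barrier at B3LYP-D3(BJ)/def2-SVP; with nothing added the two barriers lie 0.1 kcal/mol apart; this step is itself among the 261 steps counted.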